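Which bonds have to be made and broken in this step, and what barrier stands in its way?

Good question; start with the bonds, and read them off the reaction as drawn: `Fc1c(F)c(F)c([C:7](=[CH2:8])[N-:2][N+:5]#[C:3]c2ccccc2)c(F)c1F>>Fc1c(F)c(F)c([C:7]2=[N:2][N:5]=[C:3](c3ccccc3)[CH2:8]2)c(F)c1F`.

As drawn, from left to right, this step is a 1,5-electrocyclisation of an N-vinyl nitrile imine.

One bond has to be made, C3-C8, and as drawn no bond breaks outright. Three others change their order instead. N2-C7 rises to a double bond, C7-C8 drops to a single bond, and C3-N5 goes from the triple bond of the reactant to a double bond.

Now let us see where those atoms sit in the reactant. It is an open chain of five atoms, running C8, C7, N2, N5, C3. C8 is the methylene end of the vinyl group: it carries two hydrogens and is doubly bonded to C7. C7 carries the pentafluorophenyl ring, a benzene ring with fluorine on all five of its free positions, and it is singly bonded to N2. N2 bears the formal negative charge. It is singly bonded to N5, which bears the formal positive charge, and N5 is triply bonded to C3. C3 carries an unsubstituted phenyl ring. The two atoms that must meet, C3 and C8, are the two ends of the chain, with three atoms between them.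

What is new in the product is a five-membered ring, closed by the new bond C3-C8. It holds two carbon-nitrogen double bonds, N2-C7 and C3-N5, with the methylene C8 between C3 and C7. Both nitrogens are now uncharged, C7 keeps the pentafluorophenyl ring and C3 keeps the phenyl ring.

Counted from the reactant at its lowest located minimum; in this class one molecule passes through the saddle point; all at B3LYP-D3(BJ)/def2-SVP, geometries and harmonic frequencies too, as an ideal gas at 298.15 K and 1 atm. The Gibbs free energy of activation is the electronic barrier plus the changes in zero-point energy and thermal enthalpy, plus the entropy term, which is minus the temperature times the change in entropy. In electronic energy 17.7 kcal/mol, in free energy 18.7 kcal/mol: this reaction's correction comes to +1.0 kcal/mol. By itself the entropy term is +2.2 kcal/mol: on one molecule's way to the saddle point, translation and nearly all rotation stay as they were. Four in five of 99 counted reactions of the class show a correction from -0.1 kcal/mol to +1.2 kcal/mol, median +0.7 kcal/mol; here it lies inside that range. A margin of 0.8 kcal/mol around the electronic barrier plus 0.7 kcal/mol took in at least four in five of these reactions: keep it for a further reaction. Here: 18.4 kcal/mol by the sum, 18.7 kcal/mol by the calculation: 0.3 kcal/mol apart, inside the margin.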